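The forecaster saw the drawn structures, the list of bonds that change, and the question asked; it saw no energy, no distance and no geometry from the calculation. What the drawing shows is an ether, `C/[CH:5]=[CH:8]/[CH2:2][O:3][CH:7]=[CH2:1]`, with a vinyl group on one side of O3 and a crotyl group on the other. The product, `C[C@H:5]([CH2:1][CH:7]=[O:3])[CH:8]=[CH2:2]`, is an aldehyde that carries a new stereocentre at C5. To get from one to the other, C1-C5 forms and O3-C2 breaks. C7-O3 rises to a double bond and C2-C8 rises to a double bond. C1-C7 drops to a single bond and C8-C5 drops to a single bond. The six atoms C1, C7, O3, C2, C8 and C5 make up the ring through which all of this runs.

From these structures the forecaster expected a single step through a chair of six atoms, with no intermediate. It reasoned that the methyl group on C5 could take an equatorial place since the starting alkene is trans. The forecaster thought that the methyl group would then neither hurt nor help the chair much, and that it should lower the barrier slightly against the parent ether. The forecaster judged that a barrier of this kind would be held up by the two single bonds involved and by the need to reach the cyclic arrangement, but that the cyclic set of six electrons should keep it in a middling range. For the geometry, it expected the carbon-oxygen bond to be stretched yet still interacting. The new carbon-carbon bond was expected to be long, and the forecaster thought the methyl group would push it slightly longer. The forecaster reasoned that bond making and bond breaking would both be partly advanced and that the energy release would be moderate, so it expected a transition state in the middle of the path.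

Now the calculation. The saddle point is a chair of six reacting atoms, and along the path the bonds change in one stage. The geometry there has 2.36 Å for C1-C5 and 1.95 Å for O3-C2 at the transition state. For scale, the calculation gives O3-C2 measuring 1.42 Å at the reactant end of the path and C1-C5 measuring 1.54 Å at the product end of the path. A word on terms: by bond order is meant the Wiberg bond order in the IAO basis, by charge the IAO charge, at B3LYP-D3(BJ)/def2-SVP. At the saddle point the calculation finds a bond order of 0.31 for C1-C5 at the transition state and a bond order of 0.41 for O3-C2. For the four bonds of the frame the calculation finds a bond order of 1.40 for C7-O3, a bond order of 1.41 for C2-C8 and a bond order of 1.52 for C1-C7, and it adds a bond order of 1.50 for C8-C5. In terms of progress, O3-C2 has made 56% of its change in bond order, and C1-C5 has made 31% of its change in bond order. The calculation also finds that on average the two forming and breaking bonds stand at 44% of their change in bond order.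

The next question is how high the saddle point stands. Here energies are given in electronic energy at ωB97M-V/def2-TZVP//B3LYP-D3(BJ)/def2-SVP in the gas phase, unless something else is named, and a barrier is counted from the reactant at its lowest located minimum. The calculation gives a 33.3 kcal/mol barrier in electronic energy above the reactant at its lowest located minimum at ωB97M-V/def2-TZVP//B3LYP-D3(BJ)/def2-SVP in the gas phase. Across the functionals tried, the same saddle point gives a barrier in electronic energy above the reactant at its lowest located minimum in the gas phase of 28.6 kcal/mol at B3LYP-D3(BJ)/def2-SVP, 36.5 kcal/mol at M06-2X/def2-SVP, 29.7 kcal/mol at PBE0-D3(BJ)/def2-TZVP, 35.2 kcal/mol at ωB97X-D/def2-SVP and 33.3 kcal/mol at ωB97M-V/def2-TZVP. For the whole step the calculation gives a reaction energy of -15.9 kcal/mol in electronic energy between the separate, relaxed molecules of the two sides at ωB97M-V/def2-TZVP//B3LYP-D3(BJ)/def2-SVP in the gas phase.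

That leaves the four guesses, taken one at a time. On the new carbon-carbon bond, the blind forecast of 2.32 Å for C1-C5 at the transition state came out 0.04 Å too short, which counts as a hit. On the ether bond, the forecast of 1.90 Å for O3-C2 came out 0.05 Å too short, which counts as a hit. On where the saddle point stands along the path, the blind forecast that the transition state would be central holds: this is a central transition state. On the height of the climb, the blind forecast of 28.0 kcal/mol for the barrier in electronic energy above the reactant at its lowest located minimum at ωB97M-V/def2-TZVP//B3LYP-D3(BJ)/def2-SVP in the gas phase came out 5.3 kcal/mol too low.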